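Question: for the step `C[C:9]1(C)[CH:3]=[CH:4][CH:5]=[C:1](C2CC2)[S:8]1>>C[C:9](C)=[CH:3]/[CH:4]=[CH:5]\[C:1](C1CC1)=[S:8]`, which bonds change, where does the transition state lie and how high is the barrier?

As drawn, C9 is the saturated ring carbon; it carries two methyl groups and is bonded to S8 and C3. The other neighbour of S8 is C1, which carries the cyclopropyl group and is joined to C5 by a double bond. The second double bond of the ring joins C3 and C4. The ring is six-membered. In the open structure, S8 is doubly bonded to C1, the cyclopropyl group is still on C1, and C9 still has its two methyl groups. S8-C9 breaks. S8-C1 rises to a double bond, C9-C3 rises to a double bond and C4-C5 rises to a double bond, while C3-C4 drops to a single bond and C5-C1 drops to a single bond.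

As drawn, from left to right, this step is a six-electron ring opening of a 2H-thiopyran, in which the bond from sulfur to the saturated ring carbon breaks, to an open-chain thiocarbonyl compound with a cis middle double bond.

The forecaster reasoned that the two methyl groups on C9 would stabilize the new alkene and lower the barrier. The forecaster argued that the weak carbon-sulfur double bond would leave the open compound less stable than the ring. An endothermic step should have a transition state that resembles the product, so the forecaster judged it to be late. The barrier, the forecaster thought, should reflect a balance between the weak carbon-sulfur bond being broken and the cyclic conjugation being lost, but the latter premise is mistaken: the saturated C9 leaves the ring with no cyclic conjugation to lose. The forecaster pictured a single cyclic transition state and a smooth profile with no intermediate.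

Now the path itself. The level is B3LYP-D3(BJ)/def2-SVP in the gas phase and the energies are given in electronic energy, unless something else is named; a barrier is counted from the minimum at the reactant end of the path. By bond order is meant the Wiberg bond order in the IAO basis, by charge the IAO charge.

S8-C9 is the bond to watch along the path: 2% into the stretch of the path in which the bonds change, the electronic energy at B3LYP-D3(BJ)/def2-SVP in the gas phase stands at 6.9 kcal/mol above the minimum at the reactant end of the path; S8-C9 is 1.99 Å long (bond order 0.89).

Where does the transition state lie? The transition state comes at 69% of the stretch of the path in which the bonds change.

The same bond S8-C9 is the measure there: 69% into the stretch of the path in which the bonds change, the electronic energy at B3LYP-D3(BJ)/def2-SVP in the gas phase stands at 22.3 kcal/mol above the minimum at the reactant end of the path; S8-C9 is 2.59 Å long (bond order 0.30).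

At 69% of that stretch the path is not yet at its end: the energy there lies 7.4 kcal/mol above the minimum at the product end of the path. The step has a reaction energy in electronic energy between the minima at the two ends of the path at B3LYP-D3(BJ)/def2-SVP in the gas phase that comes to 14.9 kcal/mol.

How high is the barrier? The calculation finds a barrier in electronic energy above the minimum at the reactant end of the path at ωB97M-V/def2-TZVP//B3LYP-D3(BJ)/def2-SVP in the gas phase that comes to 30.5 kcal/mol. Beside it stands a barrier in electronic energy above the minimum at the reactant end of the path at B3LYP-D3(BJ)/def2-SVP in the gas phase that comes to 22.3 kcal/mol. The blind forecast of 28.0 kcal/mol for the barrier in electronic energy above the minimum at the reactant end of the path at B3LYP-D3(BJ)/def2-SVP in the gas phase lies 5.7 kcal/mol over the calculated value.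

The blind forecast that the transition state would be late holds: judged by how far the bond change has come at the transition state, 71% (under 40% early, over 60% late), the transition state is late; the per cent of the stretch says where it lies on the way, which is another measure.

The blind forecast that the path would run in one stage holds: the path runs in one stage.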